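`Fc1cccc([C:6]2=[C:9](Cl)[CH2:5][C:4](=[O:3])[CH2:1]2)c1`

Chlorine sits on C9 and a meta-fluorophenyl group on C6 in the reaction as drawn, `Fc1cccc([C:6]2=[C:9](Cl)[CH2:5][C:4](=[O:3])[CH2:1]2)c1>>[O+:3]#[C-:4].Fc1cccc([C:6]([C:9](Cl)=[CH2:5])=[CH2:1])c1`. The step drawn here, read from left to right, is a cheletropic loss of carbon monoxide from a cyclic ketone to a diene. The reactant, `[O:3]=[C:4]1[CH2:5][C:9](Cl)=[C:6](c2cccc(F)c2)[CH2:1]1`, is a cyclopentenone: a five-membered ring of carbon atoms that holds one carbonyl group and one double bond between carbons. The carbonyl carbon C4 carries O3 and is joined on either side to a methylene carbon, C1 on one side and C5 on the other. C1 is bonded to C6 and C5 to C9, and the ring double bond joins C6 to C9. Each of these two alkene carbons therefore carries one substituent and no hydrogen: the aryl ring on C6, with its fluorine meta to the point of attachment, and the chlorine on C9. Two bonds break, C5-C4 and C1-C4, and both belong to the carbonyl carbon. C4 departs with O3 as carbon monoxide, `[C-:4]#[O+:3]`. C4-O3 is a double bond in the ketone and is drawn as a triple bond in this small product, with a formal positive charge on O3 and a formal negative charge on C4. In the open-chain diene `[CH2:5]=[C:9](Cl)[C:6](=[CH2:1])c1cccc(F)c1`, C5-C9 rises to a double bond, C6-C1 rises to a double bond, and C9-C6 drops to a single bond. C1 and C5 are now terminal methylene ends, while C6 keeps its aryl group and C9 keeps its chlorine on the two inner carbons of the diene. On geometries from B3LYP-D3(BJ)/def2-SVP throughout: electronic energies in the gas phase, with barriers from the reactant at its lowest located minimum. -1.5 kcal/mol: by so much this step's barrier moves from B3LYP/def2-SVP, 58.1 kcal/mol, to B3LYP-D3(BJ)/def2-SVP, 56.6 kcal/mol. Of its class 378 steps are computed alike: for them that move has a median of -1.1 kcal/mol, and eight of ten lie between -1.8 kcal/mol and -0.6 kcal/mol: this step lies inside that span. For a next step of this class computed alike: add the class's median to the barrier at B3LYP/def2-SVP and allow for 0.7 kcal/mol: so near the sum came to the barrier at B3LYP-D3(BJ)/def2-SVP in eight of ten or more of these steps. On this step itself 58.1 kcal/mol with the median added gives 57.0 kcal/mol, 0.4 kcal/mol from the 56.6 kcal/mol at B3LYP-D3(BJ)/def2-SVP: within that allowance.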